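`C[NH:4][C:3](=O)[C:7](O)(O)O`

A methyl group and the hydrogen H4 sit on N4 in the one reactant of `C[NH:4][C:3](=O)[C:7](O)(O)O>>O[CH:7](O)O.C[N:4]=[C:3]=O`. Next to N4 stands C3, the carbonyl carbon of an amide group, and the third neighbour of C3 is C7, a carbon that bears three hydroxyl groups. One molecule stands on the left of the arrow, two on the right.

Which steps stand beside this one? The class of this step gathers steps that start from one molecule, drawn from two public data sets and recomputed at one level, in each of which, as here, a carbon-hydrogen bond forms, a carbon-carbon bond breaks, a hydrogen-nitrogen bond breaks and a carbon-nitrogen single bond becomes a double bond. The class takes in which changing bonds share an atom and leaves out all else in a structure; in size the members go up to 9 non-hydrogen atoms.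

Which bonds change here, and between which atoms? H4 is the one hydrogen on N4, and N4-H4 breaks. C7-H4 forms, and that new bond links two atoms that stand on either side of C3 in the reactant. C7-C3 breaks, and the one molecule parts into two. N4-C3 rises to a double bond. At the saddle point the reacting atoms C7, C3, N4 and H4 form a ring of four atoms.

What is new in the two products? In the first, a molecule with a single carbon, C7 bears the former H4 beside its three hydroxyl groups. In the second, C3 stands between two double bonds, one to N4 and one to its oxygen, and N4 bears the methyl group as its one remaining single-bonded partner.

The two barriers told here count from the minimum at the reactant end of the path; in this class one molecule passes through the saddle point; all at B3LYP-D3(BJ)/def2-SVP, geometries and harmonic frequencies too, as an ideal gas at 298.15 K and 1 atm. Three terms lead from the electronic barrier to the free energy of activation: zero-point energy, thermal enthalpy, and minus the temperature times the entropy, each as a change. -6.2 kcal/mol: that is the correction of this step, whose barrier is 93.6 kcal/mol in electronic energy and 87.4 kcal/mol in free energy. By itself the entropy term is -0.8 kcal/mol: on one molecule's way to the saddle point, translation and nearly all rotation stay as they were. -5.2 kcal/mol is the median correction over 163 of the class's steps, and -7.4 kcal/mol to -3.5 kcal/mol holds four in five of them; the step told here lies inside that range. With only the electronic barrier of a further step in hand: take off 5.2 kcal/mol, keep 2.2 kcal/mol as margin; at least four of five counted steps lay inside. 93.6 kcal/mol less 5.2 kcal/mol leaves 88.4 kcal/mol; computed: 87.4 kcal/mol; the gap, 1.0 kcal/mol, lies inside the margin.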